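Two bonds have to break in `CC[c:8]1[n:6][n:2](C2CC2)[c:5](=O)[o:7]1>>CC[C:8]#[N+:6][N-:2]C1CC1.O=[C:5]=[O:7]`: C8-O7 and N2-C5. Nothing has to be made between atoms that stood apart, since the atoms joined on the right were already joined on the left. Read the left side with care. Its ring has five atoms: C8, N6, N2, C5 and O7. An ethyl group stands on C8, a cyclopropyl group stands on N2, and C5 carries an exocyclic oxygen. With C8-O7 and N2-C5 broken, two molecules remain. C5 departs with O7 and the exocyclic oxygen, and that unit is drawn as `O=C=O`. C8, N6 and N2 stay joined in `CC[C:8]#[N+:6][N-:2]C1CC1`, with C8-N6 drawn as a triple bond, a formal positive charge on N6 and a formal negative charge on N2.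

The step drawn here, read from left to right, is a loss of carbon dioxide from a 1,3,4-oxadiazol-2(3H)-one to a nitrile imine.

What has to be known next? How high does the saddle point between these two sides stand, and how far does that number differ from level to level? The saddle point and the minima on both sides were optimised at B3LYP-D3(BJ)/def2-SVP, and each other level named here is a single point on those geometries. Energies are given in electronic energy at B3LYP-D3(BJ)/def2-SVP in the gas phase and a barrier is counted from the reactant at its lowest located minimum, unless something else is named.

A sceptic asks for the differences before the barriers themselves. What happens when the functional stays and the basis set is replaced? Set against B3LYP-D3(BJ)/def2-SVP, B3LYP-D3(BJ)/6-31G(d)//B3LYP-D3(BJ)/def2-SVP raises the barrier, counted from the reactant at its lowest located minimum, by 1.1 kcal/mol; both barriers are in electronic energy in the gas phase. And with another functional and another basis set? Set against B3LYP-D3(BJ)/def2-SVP, M06-2X/6-311+G(d,p)//B3LYP-D3(BJ)/def2-SVP raises the barrier, counted from the reactant at its lowest located minimum, by 4.0 kcal/mol; both barriers are in electronic energy in the gas phase. The next level to test also replaces both. Set against B3LYP-D3(BJ)/def2-SVP, PBE0-D3(BJ)/def2-TZVP//B3LYP-D3(BJ)/def2-SVP raises the barrier, counted from the reactant at its lowest located minimum, by 4.7 kcal/mol; both barriers are in electronic energy in the gas phase. One level remains to be tested. Set against B3LYP-D3(BJ)/def2-SVP, ωB97X-D/def2-TZVP//B3LYP-D3(BJ)/def2-SVP raises the barrier, counted from the reactant at its lowest located minimum, by 4.8 kcal/mol; both barriers are in electronic energy in the gas phase.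

Those are differences alone, and the barriers have yet to be stated. In the same order, with the geometry's own level at the head, the barrier in electronic energy above the reactant at its lowest located minimum in the gas phase, always with the saddle point and the minima on both sides as optimised at B3LYP-D3(BJ)/def2-SVP, comes to 54.6 kcal/mol at B3LYP-D3(BJ)/def2-SVP, 55.7 kcal/mol at B3LYP-D3(BJ)/6-31G(d), 58.6 kcal/mol at M06-2X/6-311+G(d,p), 59.3 kcal/mol at PBE0-D3(BJ)/def2-TZVP and 59.4 kcal/mol at ωB97X-D/def2-TZVP.

One question is left: what separates the two ends of the step? The geometry's own level assigns a 48.2 kcal/mol reaction energy in electronic energy between the separate, relaxed molecules of the two sides at B3LYP-D3(BJ)/def2-SVP in the gas phase. With the basis set replaced, the calculation arrives at a 48.8 kcal/mol reaction energy in electronic energy between the separate, relaxed molecules of the two sides at B3LYP-D3(BJ)/6-31G(d)//B3LYP-D3(BJ)/def2-SVP in the gas phase. Next in the order stands a 50.9 kcal/mol reaction energy in electronic energy between the separate, relaxed molecules of the two sides at M06-2X/6-311+G(d,p)//B3LYP-D3(BJ)/def2-SVP in the gas phase. Then comes a 50.8 kcal/mol reaction energy in electronic energy between the separate, relaxed molecules of the two sides at PBE0-D3(BJ)/def2-TZVP//B3LYP-D3(BJ)/def2-SVP in the gas phase. The final level of the set yields a 48.3 kcal/mol reaction energy in electronic energy between the separate, relaxed molecules of the two sides at ωB97X-D/def2-TZVP//B3LYP-D3(BJ)/def2-SVP in the gas phase.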